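In `[O:1]=[C:6]=[CH:4][C:5](=[O:3])C(F)(F)F`, C5 bears a trifluoromethyl group and the carbonyl oxygen O3. Next to it, C4 carries one hydrogen and joins C6, the central carbon of the ketene, which bears O1. In `[CH:7]#[C:8]C(F)(F)F`, C8 bears the second trifluoromethyl group and C7 bears one hydrogen. The step as drawn is `FC(F)(F)[C:5]([CH:4]=[C:6]=[O:1])=[O:3].FC(F)(F)[C:8]#[CH:7]>>FC(F)(F)[c:5]1[cH:4][c:6](=[O:1])[c:8](C(F)(F)F)[cH:7][o:3]1`.

The step drawn here, read from left to right, is a [4+2] cycloaddition of an alpha-oxoketene with an alkyne to a 4H-pyran-4-one.

Two bonds form, O3-C7 and C6-C8. C5-C4 rises to a double bond, and O3-C5 and C4-C6 each drop to a single bond. C7-C8 drops to a double bond. The drawn product holds a six-membered ring.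

The forecaster reasoned that two partners with trifluoromethyl groups would both be electron-poor and would lack a favourable charge-transfer match. It argued that the alkyne should also be a weaker partner than an alkene. It concluded that the barrier should be pushed upward. The forecaster judged C6 strongly electrophilic. It expected C6-C8 to form ahead of O3-C7, since oxygen-carbon closure on a cumulated system should wait for the carbon framework to reorganize. The forecaster pictured the transition state as central. It expected the path to run in two stages through one saddle, with the carbon bond finishing first and the oxygen bond closing afterwards.

Throughout, barriers are counted from the complex of the two partners; unless something else is named they are given in electronic energy, in the gas phase, at B3LYP-D3(BJ)/def2-SVP. For the changing bonds, bond orders are Wiberg bond orders in the IAO basis.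

How far apart do C6 and C8, and O3 and C7, stand near the start of the stretch? 2% into the stretch of the path in which the bonds change, the electronic energy at B3LYP-D3(BJ)/def2-SVP in the gas phase stands at 13.4 kcal/mol above the complex of the two partners; O3-C7 is 2.34 Å long (bond order 0.07), C6-C8 is 2.59 Å long (0.06).

Where does the transition state lie? The transition state comes at 35% of the stretch of the path in which the bonds change. The blind forecast that the transition state would be central does not hold: judged by how far the bond changes have come at the transition state, 24% on average (under 40% early, over 60% late), the transition state is early; the per cent of the stretch says where it lies on the way, which is another measure.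

How high is that transition state? The calculation gives a barrier of 25.7 kcal/mol in electronic energy above the complex of the two partners at ωB97M-V/def2-TZVP//B3LYP-D3(BJ)/def2-SVP in the gas phase. Along the path itself stands a barrier of 19.9 kcal/mol in electronic energy above the complex of the two partners at B3LYP-D3(BJ)/def2-SVP in the gas phase. The blind forecast of 26.0 kcal/mol for the barrier in electronic energy above the complex of the two partners at B3LYP-D3(BJ)/def2-SVP in the gas phase was 6.1 kcal/mol too high.

Do C6-C8 and O3-C7 change one after the other? C6-C8 reaches half of its change at 52% of the stretch of the path in which the bonds change, and O3-C7 reaches half of its change at 56% of that stretch. The blind forecast that C6-C8 would change before O3-C7 along the path stays open: the calculation does not settle it. For the shape of the path, the forecast that the path would run in two stages does not hold: the path has a single stage.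

What do O3-C7 and C6-C8 look like near the close of the stretch? 96% into the stretch of the path in which the bonds change, the electronic energy at B3LYP-D3(BJ)/def2-SVP in the gas phase stands at 33.8 kcal/mol below the complex of the two partners; O3-C7 is 1.44 Å long (bond order 1.02), C6-C8 is 1.55 Å long (0.96).

The point at 96% of that stretch is not the path's end: its energy stands 26.5 kcal/mol above the minimum at the product end of the path. The step as a whole has a reaction energy of -60.3 kcal/mol in electronic energy between the minima at the two ends of the path at B3LYP-D3(BJ)/def2-SVP in the gas phase.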